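We start with the bonds in `COC(=O)c1ccc([N+:1]([CH-:7][CH:5]=[CH2:8])=[CH2:3])cc1>>COC(=O)c1ccc([N:1]2[CH:7]=[CH:5][CH2:8][CH2:3]2)cc1`: the one that has to form is C3-C8, and none has to break. N1-C3 drops to a single bond, C5-C8 drops to a single bond, and C7-C5 rises to a double bond. As drawn, from left to right, this step is a 1,5-electrocyclisation of a C-vinyl azomethine ylide. Let us count round the ring on the right: N1, C7, C5, C8 and C3 make five atoms, so the new bond closes a five-membered ring.

What sits on these atoms? N1 carries the benzene ring with the ester group para to it. C3 and C8 are both methylene ends, and C7 and C5 each hold one hydrogen. As drawn, N1 has a formal positive charge and C7 a formal negative one, and the product has neither.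

So we ask: how close are C3 and C8 at the saddle point, and how far has each bond moved there? A word on terms: by bond order is meant the Wiberg bond order in the IAO basis, by charge the IAO charge, at B3LYP-D3(BJ)/def2-SVP. The optimised saddle point has C3-C8 at 2.50 Å at the transition state, with a C3-C8 bond order of 0.43. For the new bond, C3-C8 has covered 30% of the way to its product bond order. Its neighbours in the structure stand at an N1-C3 bond order of 1.26, a C7-C5 bond order of 1.49 and a C5-C8 bond order of 1.46.

What happens to the charges on the two carbons that meet? We begin with C3 with a charge of -0.33 e at the reactant end of the path and C8 with a charge of -0.35 e. Then come C3 with a charge of -0.28 e at the transition state and C8 with a charge of -0.33 e.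

Where does this saddle point lie between the two ends? The transition state is early, and the path runs in one stage.

How high is the climb? For the energies, what follows is electronic energy at ωB97M-V/def2-TZVP on geometries from B3LYP-D3(BJ)/def2-SVP in the gas phase wherever nothing else is named, with each barrier counted from the minimum at the reactant end of the path. The calculation gives a barrier of 8.0 kcal/mol in electronic energy above the minimum at the reactant end of the path at ωB97M-V/def2-TZVP//B3LYP-D3(BJ)/def2-SVP in the gas phase. And with the medium changed? Going from the gas phase to the SMD (solvation model based on density) continuum model of acetonitrile at B3LYP-D3(BJ)/def2-SVP, in electronic energy, moves the barrier, counted from the reactant at its lowest located minimum, by 0.8 kcal/mol, which counts as about the same.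

Where does the step end? The ring closure comes out with a -50.3 kcal/mol reaction energy in electronic energy between the minima at the two ends of the path at ωB97M-V/def2-TZVP//B3LYP-D3(BJ)/def2-SVP in the gas phase.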